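At the reactant end of the path the two partners carry the bonds drawn on the left of the reaction: `[CH2:5]=[O+:2][O-:1].CC(=O)N(C)[CH:4]=[CH2:6]>>CC(=O)N(C)[C@@H:4]1[CH2:5][O:2][O:1][CH2:6]1`. In one partner, three atoms make a chain: C5 at the carbon end, O2 in the middle with the formal positive charge, and O1 at the other end with the formal negative charge. C5 is a methylene carbon with a double bond to O2, and O2 has a single bond to O1. In the other partner, C4 and C6 are joined by a double bond. C6 is a methylene end. C4 bears one hydrogen and a nitrogen, and that nitrogen also bears a methyl group and an acetyl group. The step drawn here, read from left to right, is a 1,3-dipolar cycloaddition of a carbonyl oxide to an alkene.

What must change can be read from the right side of the drawing. Two bonds form, C5-C4 and O1-C6. C5-O2 drops to a single bond, and C4-C6 drops to a single bond too. The product carries a five-membered ring. Going round it, the atoms run C4, C5, O2, O1, C6 and back to C4. The two oxygens stay bonded to each other, the formal charges on O2 and O1 are gone, and the nitrogen stays on C4.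

Two conventions come in here. The level is B3LYP-D3(BJ)/def2-SVP in the gas phase and the energies are given in electronic energy, unless something else is named; a barrier is counted from the complex of the two partners. By bond order is meant the Wiberg bond order in the IAO basis, by charge the IAO charge. The atoms to watch are the pairs C5 with C4 and O1 with C6. How far apart do they stand at a point on the climb? 24% into the stretch of the path in which the bonds change, the electronic energy at B3LYP-D3(BJ)/def2-SVP in the gas phase stands at 5.1 kcal/mol above the complex of the two partners; C5-C4 is 2.42 Å long (bond order 0.17), O1-C6 is 2.45 Å long (0.15).

Where does the transition state lie on this path? The transition state comes at 37% of the stretch of the path in which the bonds change.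

How far have the bond changes come at that point? Judged by how far the bond changes have come at the transition state, 25% on average (under 40% early, over 60% late), the transition state is early; the per cent of the stretch says where it lies on the way, which is another measure. The path runs in one stage.

How high is that transition state? The calculation finds a barrier in electronic energy above the complex of the two partners at B3LYP-D3(BJ)/def2-SVP in the gas phase that comes to 5.9 kcal/mol. Beside it stands a barrier in electronic energy above the complex of the two partners at ωB97M-V/def2-TZVP//B3LYP-D3(BJ)/def2-SVP in the gas phase that comes to 7.4 kcal/mol.

On the product side of the saddle point, C5, C4, O1 and C6 are again the atoms to look at. What lengths do C5-C4 and O1-C6 reach there? 96% into the stretch of the path in which the bonds change, the electronic energy at B3LYP-D3(BJ)/def2-SVP in the gas phase stands at 38.9 kcal/mol below the complex of the two partners; C5-C4 is 1.59 Å long (bond order 0.94), O1-C6 is 1.61 Å long (0.88). The point at 96% of that stretch is not the path's end: its energy stands 12.0 kcal/mol above the minimum at the product end of the path. The step comes with a reaction energy in electronic energy between the minima at the two ends of the path at B3LYP-D3(BJ)/def2-SVP in the gas phase that comes to -50.9 kcal/mol.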